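`Fc1cc(F)cc(/[CH:3]=[S+:8]/[O-:5])c1.FC(F)(F)[C:2]#[CH:9]>>Fc1cc(F)cc([C@@H:3]2[S:8][O:5][C:2](C(F)(F)F)=[CH:9]2)c1`

`CC(C)/[CH:3]=[S+:8]/[O-:5].FC(F)(F)[C:2]#[CH:9]>>CC(C)[C@H:3]1[S:8][O:5][C:2](C(F)(F)F)=[CH:9]1`

The two reactions shown share their class: either one, taken from left to right as drawn, is a 1,3-dipolar cycloaddition of a sulfine (a thiocarbonyl oxide) to an alkyne.

The single change between the two structures is the group on C3: the 3,5-difluorophenyl member carries a 3,5-difluorophenyl group there, the isopropyl member an isopropyl group. On the left-hand side of each reaction stand two separate molecules. One is the sulfine, a chain of C3, S8 and O5 in which C3 is double-bonded to S8, S8 bears a formal positive charge and O5 a formal negative charge. The other is the alkyne, with a triple bond between C2 and C9, a trifluoromethyl group on C2 and a hydrogen on C9. On the right-hand side stands one neutral molecule with a ring of five atoms: C3, S8, O5, C2 and C9, in that sequence around the ring. For both members the right-hand side has two bonds that the left-hand side lacks: C3-C9 forms between the sulfine carbon and the terminal alkyne carbon, and O5-C2 forms between the sulfine oxygen and the alkyne carbon that bears the trifluoromethyl group. C3-S8 drops to a single bond. C9-C2 is a double bond on the right-hand side. The formal charges on S8 and O5 are gone. The changed group sits directly on C3 on both sides of each reaction, on an atom whose bonds change.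

Gas phase and electronic energy are common to the four reaction energies; lower means more negative or less positive, and a lower member is named only where the two differ by more than 1.0 kcal/mol; the structures of reactants and products were optimised once, at B3LYP-D3(BJ)/def2-SVP, and both levels use them; a reaction energy is, for both members, the difference between the separate, relaxed molecules of the two sides, left-hand side subtracted from right-hand side.

The 3,5-difluorophenyl member's reaction energy at B3LYP/def2-SVP amounts to -59.5 kcal/mol, the isopropyl member's to -63.1 kcal/mol: the isopropyl member is lower in reaction energy by 3.6 kcal/mol.

At B3LYP-D3(BJ)/def2-SVP the reaction energy of the 3,5-difluorophenyl member is -66.1 kcal/mol and that of the isopropyl member -70.5 kcal/mol: a difference of 4.4 kcal/mol, and the isopropyl member lies lower.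

The isopropyl member's reaction energy less the 3,5-difluorophenyl member's equals the energy of an exchange on paper, in which the isopropyl member's reaction runs forwards and the 3,5-difluorophenyl member's backwards.

As the level changes, the 3,5-difluorophenyl member's reaction energy shifts by -6.6 kcal/mol, the isopropyl member's by -7.4 kcal/mol; the difference was -3.6 kcal/mol and becomes -4.4 kcal/mol: a change of 0.8 kcal/mol.

From 461 reactions of this class 566 pairs were formed and counted: the median shift of a reaction energy is 8.4 kcal/mol in size, the median change of a difference 0.7 kcal/mol; eight in ten differences change by 1.3 kcal/mol or less; for the 429 pairs that can be ranked at B3LYP/def2-SVP, the ranking at B3LYP-D3(BJ)/def2-SVP is the same in 390, reversed in 1 and too close to call in 38; that count includes this pair.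

For a pair of the class that was not counted, the difference at B3LYP-D3(BJ)/def2-SVP can be put equal to the one at B3LYP/def2-SVP, a rule that is off by 1.3 kcal/mol or less eight times out of ten; in 390 of the 429 ranked pairs the lower member stays the same; one reaction energy alone shifts by 8.4 kcal/mol in the median, at least double the 0.7 kcal/mol of a difference; what is measured is the change of level, not the error of either level.

Carried over unchanged, this pair's difference would be off by 0.8 kcal/mol, within the 1.3 kcal/mol allowed; and the isopropyl member keeps the lower reaction energy from B3LYP/def2-SVP to B3LYP-D3(BJ)/def2-SVP.

How often such an estimate holds was counted on some computed cases of the class; for further cases it may hold less often.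

A basis as small as def2-SVP describes oxidised sulfur poorly. B3LYP-D3(BJ)/def2-SVP puts the reaction energies too low: on the same geometries ωB97M-V/def2-TZVP gives -56.5 kcal/mol for the 3,5-difluorophenyl member and -57.6 kcal/mol for the isopropyl member.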